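Reading `N#CC[C:9]#[N+:1][N-:6][C:2]1=[C:3]([CH3:4])CCCC1>>N#CC/[CH:9]=[N:1]/[N:6]=[C:2]1/CCCC[C:3]1=[CH2:4]` from the left, C9 carries a cyanomethyl group and is triple-bonded to N1, which bears the formal positive charge. N6 bears the formal negative charge and links N1 to C2. C2 and C3 share the ring double bond, and C3 carries a methyl group, whose carbon is C4 and one of whose hydrogens is H4. The carbocycle has six members. Between the two ends of the drawing, H4 moves from C4 to C9: H4-C4 breaks and H4-C9 forms. C4-C3 rises to a double bond, C2-N6 rises to a double bond, C9-N1 drops to a double bond, and C3-C2 drops to a single bond. The product keeps the ring and carries a methylene end on C3.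

As drawn, from left to right, this step is a [1,6] shift of hydrogen from a methyl group, cis to the dipole on the far carbon of the vinyl group, to the nitrile carbon of an N-vinyl nitrile imine, giving an azine. This shift is one of two rival steps of this nitrile imine, and this calculation does not show it to beat the other, ring closure to a 4H-pyrazole.

How high is the saddle point of this step? From which starting point is its height counted? What becomes of the number when the same geometries are taken to other levels, and when a continuum surrounds the molecule?

Unless something else is named, barriers are counted from the reactant at its lowest located minimum and given in electronic energy, in the gas phase, at ωB97M-V/def2-TZVP//B3LYP-D3(BJ)/def2-SVP. On that count, the calculation gives a barrier of 26.9 kcal/mol at ωB97M-V/def2-TZVP//B3LYP-D3(BJ)/def2-SVP in the gas phase, in electronic energy, above the reactant at its lowest located minimum. The path begins at a minimum of its own, and this is a second starting point. The same saddle point carries a barrier of 23.9 kcal/mol at ωB97M-V/def2-TZVP//B3LYP-D3(BJ)/def2-SVP in the gas phase, in electronic energy, above the minimum at the reactant end of the path.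

Next comes the level of theory, with the geometries held as they are. The barrier in electronic energy above the reactant at its lowest located minimum in the gas phase, always with the saddle point and the minima on both sides as optimised at B3LYP-D3(BJ)/def2-SVP, comes to 25.4 kcal/mol at B3LYP-D3(BJ)/def2-SVP, 27.5 kcal/mol at M06-2X/6-311+G(d,p), 28.7 kcal/mol at M06-2X/def2-TZVP, 25.8 kcal/mol at ωB97X-D/def2-SVP and 26.9 kcal/mol at ωB97M-V/def2-TZVP. Each of the other levels can then be set beside the level of the geometries. Set against B3LYP-D3(BJ)/def2-SVP, M06-2X/6-311+G(d,p)//B3LYP-D3(BJ)/def2-SVP raises the barrier, counted from the reactant at its lowest located minimum, by 2.1 kcal/mol; both barriers are in electronic energy in the gas phase. In the same comparison, set against B3LYP-D3(BJ)/def2-SVP, M06-2X/def2-TZVP//B3LYP-D3(BJ)/def2-SVP raises the barrier, counted from the reactant at its lowest located minimum, by 3.3 kcal/mol; both barriers are in electronic energy in the gas phase. The third comparison stays with a double-zeta basis on both sides: set against B3LYP-D3(BJ)/def2-SVP, ωB97X-D/def2-SVP//B3LYP-D3(BJ)/def2-SVP moves the barrier, counted from the reactant at its lowest located minimum, by 0.4 kcal/mol: the two values count as about the same; both barriers are in electronic energy in the gas phase.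

Does a surrounding continuum move the barrier? For the polar medium, at B3LYP-D3(BJ)/def2-SVP, in electronic energy, a conductor-like polarizable continuum model of acetonitrile in place of the gas phase moves the barrier, counted from the reactant at its lowest located minimum, by 0.5 kcal/mol: the two values count as about the same. With the second model of that medium, at B3LYP-D3(BJ)/def2-SVP, in electronic energy, the SMD (solvation model based on density) continuum model of acetonitrile in place of the gas phase moves the barrier, counted from the reactant at its lowest located minimum, by 0.1 kcal/mol: the two values count as about the same. For the other medium, at B3LYP-D3(BJ)/def2-SVP, in electronic energy, a conductor-like polarizable continuum model of toluene in place of the gas phase moves the barrier, counted from the reactant at its lowest located minimum, by 0.3 kcal/mol: the two values count as about the same. With the second model of that medium, at B3LYP-D3(BJ)/def2-SVP, in electronic energy, the SMD (solvation model based on density) continuum model of toluene in place of the gas phase moves the barrier, counted from the reactant at its lowest located minimum, by 0.6 kcal/mol: the two values count as about the same.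

Where does the step lead, once the former H4 stands on C9 in the azine? The step has a -19.7 kcal/mol reaction energy at B3LYP-D3(BJ)/def2-SVP in the gas phase, in electronic energy, between the minima at the two ends of the path. It also has a -25.5 kcal/mol reaction energy at ωB97M-V/def2-TZVP//B3LYP-D3(BJ)/def2-SVP in the gas phase, in electronic energy, between the minima at the two ends of the path.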